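The question is how far along its path the saddle point of the step `Fc1c(F)c(F)c([CH2:1][C:6]Cl)c(F)c1F>>Fc1c(F)c(F)c(/[CH:1]=[CH:6]/Cl)c(F)c1F` lies, and how that stands among the steps of its class. One bond has to be made, H1-C6, and one has to be broken, H1-C1, while C1-C6 rises to a double bond. The step drawn here, read from left to right, is a 1,2-shift of hydrogen in a singlet carbene.

The answer starts from the two structures. The reactant `Fc1c(F)c(F)c([CH2:1][C:6]Cl)c(F)c1F` is a neutral molecule built from a benzene ring and a side chain of two carbon atoms. The ring is six-membered and carries five fluorine atoms, so every ring carbon bears fluorine except the one that holds the side chain. C1 is the chain atom joined to the ring. It is a methylene carbon with four neighbours: the ring carbon, C6, H1 and a second hydrogen that has no label. C6 is the carbene carbon at the end of the chain. It has two neighbours, C1 and a chlorine atom, and it carries no hydrogen. The two ring carbons flanking the point of attachment each bear fluorine, and these stand two bonds from C1.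

The product `Fc1c(F)c(F)c(/[CH:1]=[CH:6]/Cl)c(F)c1F` is an alkene, and it is an isomer of the reactant. C1 keeps the ring and the unnamed hydrogen and now has three neighbours. C6 keeps the chlorine atom, now holds the former H1 and also has three neighbours. Each chain carbon thus carries one hydrogen in the product, where C1 carried two and C6 carried none in the reactant. As drawn, the ring and the chlorine atom stand on opposite sides of the double bond.

Read from left to right, then, H1 travels from C1 to the adjacent C6. It is the one atom that changes its partner. The ring stays on C1 and the chlorine atom stays on C6. The carbon-fluorine bonds and the carbon-chlorine bond are drawn alike on both sides, and neither side has a formal charge.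

A bond's progress is the share made of its change in Wiberg bond order from end to end of the path; the energies, electronic, in the gas phase, at B3LYP-D3(BJ)/def2-SVP, count from the minimum at the reactant end of the path. 13.3 kcal/mol up to the saddle point, -64.7 kcal/mol from end to end of the path. The saddle point in numbers: H1-C6 1.34 Å (bond order 0.43) and H1-C1 1.30 Å (bond order 0.47). 45%: so far, on the mean, the two forming and breaking bonds have come at the saddle point; over 74 steps of the class, computed alike, the median is 48%, and the middle eight tenths run from 38% to 52%: this step lies inside that span. Halved at the median of their reaction energies, -53.6 kcal/mol, these steps show a median of 44% at the saddle points of the more downhill half and of 51% in the other half: in this class the bonds have come less far at the saddle points of the more downhill steps; this step is of the more downhill half. Its class beside two others computed alike, in the order of their median reaction energies; each gives that median and the median of how far the bonds have come at the saddle points: this step's class, 74 steps: -53.6 kcal/mol, 48%; a propargyl Claisen-type [3,3]-sigmatropic rearrangement to an allene, 120 steps: -24.9 kcal/mol, 38%; a [2+2] cycloreversion of a cyclobutanone to a ketene and an alkene, 34 steps: +22.7 kcal/mol, 52%. Eight of ten or more of the steps of this step's class keep within 10 points of its median; allow for as much on a next step of the class; less far the more downhill that next step is.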